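`Br[C:1]#[N+:3][O-:8].O=C1C=CC(=O)[CH:9]=[C:2]1Cl`

Bromine sits directly on C1 in `Br[C:1]#[N+:3][O-:8]`, and chlorine sits directly on C2 in `O=C1C=CC(=O)[CH:9]=[C:2]1Cl`. C9, the other carbon of that ring double bond, carries a hydrogen. Each of these two ring carbons also has a carbonyl carbon next to it: C2 is joined to one ring carbonyl and C9 to the other.

The bromine-bearing molecule is a chain of three atoms, C1, N3 and O8, with bromine on its carbon end. C1 is triple-bonded to N3, which carries a formal plus charge, and O8 carries a formal minus charge. The other molecule is a chlorobenzoquinone: a six-membered carbon ring with two carbonyl groups, and two ring carbons between them on each side. One of those pairs is C9 and C2. The other pair forms a second ring double bond, which has no label and stays as drawn.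

The whole change is in `Br[C:1]#[N+:3][O-:8].O=C1C=CC(=O)[CH:9]=[C:2]1Cl>>O=C1C=CC(=O)[C@@H:9]2[C:1](Br)=[N:3][O:8][C@:2]12Cl`. Two bonds form in this one step: C1-C9 joins the carbon end of the chain to the ring carbon with the hydrogen, and O8-C2 joins the oxygen end to the ring carbon with the chlorine. C1-N3 drops from a triple to a double bond, and C9-C2 drops to a single bond. The formal charges on N3 and O8 are gone in the product.

The product is `O=C1C=CC(=O)[C@@:2]2(Cl)[O:8][N:3]=[C:1](Br)[C@@H:9]12`. Its new five-membered ring runs through C1, N3, O8, C2 and C9, and it shares the C9-C2 edge with the old six-membered ring. Bromine stays on C1, which is now double-bonded to N3. Chlorine stays on C2, which now also carries O8, C9 and its carbonyl carbon. C9 keeps its hydrogen and now carries C1 as well. Both carbonyl groups remain in the six-membered ring, each still next to its old neighbour.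

A card of this reaction's class is counted over 54 reactions that we have computed ourselves, each with a path that joins its two ends; each is, as drawn, a 1,3-dipolar cycloaddition of a nitrile oxide to an alkene; all of them pair a nitrile oxide with a doubly activated cyclic alkene; the same holds of this reaction, which is not one of them. A barrier counts from the separated molecules; all energies are electronic, at ωB97M-V/def2-TZVP//B3LYP-D3(BJ)/def2-SVP in the gas phase. The card's barriers have a median of 7.4 kcal/mol, which is the card's estimate for this reaction; eight of ten lie between 5.1 kcal/mol and 12.6 kcal/mol. As an estimate for a member left out, the median of the others has a mean absolute error of 2.3 kcal/mol; for 56% of the members it lies within two kcal/mol. For this reaction the calculation gives a barrier of 8.0 kcal/mol. Against the card's middle eight tenths this barrier lies inside the span. The estimate is 0.6 kcal/mol too low; this miss is smaller than the card's mean error, 2.3 kcal/mol. At the saddle point, for C1-C9 eight of ten of the card's reactions have 2.11 Å to 2.24 Å; their median, the estimate, is 2.16 Å, and the calculation gives 2.16 Å, 0.00 Å from it; for O8-C2 eight of ten of the card's reactions have 2.20 Å to 2.38 Å; their median, the estimate, is 2.29 Å, and the calculation gives 2.39 Å, 0.10 Å from it. O8-C2 is the longer of the two forming bonds in the card's estimate and in the calculation alike. Judged by how far the bond changes have come, the transition state is early.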